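`[NH:9]=[CH2:5].CC[CH:8]([NH2:2])[CH2:4]C`

Student: How high is the barrier of this step, and what happens to the number when the level of theory is changed?

Tutor: Begin with the ring in which the bonds change. At the saddle point the reacting atoms form a ring of six atoms: C5, C4, C8, N2, H2 and N9. You can trace it from the two starting molecules, `[NH:9]=[CH2:5]` and `CC[CH:8]([NH2:2])[CH2:4]C`. In the amine, C8 carries the amino nitrogen N2, which holds H2, and C8 is also joined to the methylene carbon C4 of an ethyl group. The imine brings the two remaining ring members, C5 and N9, joined by a double bond.

Now go round the ring. C5-C4 forms and N9-H2 forms. C4-C8 breaks and H2-N2 breaks. C8-N2 rises to a double bond, and C5-N9 drops to a single bond. What comes out is `[H]/[N:2]=[CH:8]/CC` and `C[CH2:4][CH2:5][NH2:9]`: the ethyl group and the hydrogen have both passed from the amine to the imine, and the amine has become an imine itself.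

The saddle point and the minima on both sides were optimised at B3LYP-D3(BJ)/def2-SVP; each further level is a single point on those structures. Before any energy, one convention: what follows is electronic energy at B3LYP-D3(BJ)/def2-SVP in the gas phase wherever nothing else is named, with each barrier counted from the separated molecules.

Two things are open. What does going to each of the other two levels do to the barrier? And how high does the barrier stand at each?

Take the shifts in turn. For the M06-2X level, in electronic energy in the gas phase, the change from B3LYP-D3(BJ)/def2-SVP to M06-2X/def2-TZVP//B3LYP-D3(BJ)/def2-SVP raises the barrier, counted from the separated molecules, by 9.3 kcal/mol. For the ωB97M-V level, in electronic energy in the gas phase, the change from B3LYP-D3(BJ)/def2-SVP to ωB97M-V/def2-TZVP//B3LYP-D3(BJ)/def2-SVP raises the barrier, counted from the separated molecules, by 12.2 kcal/mol.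

Next the barriers themselves, in the same sequence of levels: with the saddle point and the minima on both sides kept as optimised at B3LYP-D3(BJ)/def2-SVP, the barrier in electronic energy above the separated molecules in the gas phase comes to 59.5 kcal/mol at B3LYP-D3(BJ)/def2-SVP, 68.8 kcal/mol at M06-2X/def2-TZVP and 71.6 kcal/mol at ωB97M-V/def2-TZVP.

The reaction energy is a separate matter, counted between the two sides of the equation. At the geometry's own level the calculation finds a -4.5 kcal/mol reaction energy in electronic energy between the separate, relaxed molecules of the two sides at B3LYP-D3(BJ)/def2-SVP in the gas phase. The next single point yields a -4.2 kcal/mol reaction energy in electronic energy between the separate, relaxed molecules of the two sides at M06-2X/def2-TZVP//B3LYP-D3(BJ)/def2-SVP in the gas phase. The remaining one comes to a -4.0 kcal/mol reaction energy in electronic energy between the separate, relaxed molecules of the two sides at ωB97M-V/def2-TZVP//B3LYP-D3(BJ)/def2-SVP in the gas phase.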